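`COC(=O)C[C@:7]12O[C@H:5]([CH:4]=[CH:1]1)[C:2](C(F)(F)F)=[C:9]2C(F)(F)F>>COC(=O)C[c:7]1o[cH:5][c:2](C(F)(F)F)[c:9]1C(F)(F)F.[CH:1]#[CH:4]`

`Fc1cccc([C@:7]23O[C@H:5]([CH:4]=[CH:1]2)[C:2](C(F)(F)F)=[C:9]3C(F)(F)F)c1>>Fc1cccc(-[c:7]2o[cH:5][c:2](C(F)(F)F)[c:9]2C(F)(F)F)c1.[CH:1]#[CH:4]`

The pair shown is made of two reactions of a single class: from left to right as drawn, a retro-Diels-Alder loss of an alkyne from a 7-oxanorbornadiene to a furan each time.

The (methoxycarbonyl)methyl member and the 3-fluorophenyl member share one bicyclic skeleton and one pair of bond cleavages. The left-hand side of each is a single molecule with two bridgehead carbons, C7 and C5, joined by three bridges: a lone oxygen atom, the doubly bonded pair C1 and C4, and the doubly bonded pair C9 and C2, each of these last two carbons bearing a trifluoromethyl group. The right-hand side of each holds two molecules: a furan, whose five-membered ring consists of C7, the oxygen, C5, C2 and C9, and acetylene, which consists of C1 and C4 with their hydrogens. C7-C1 and C5-C4 break, and no pair of atoms is newly joined. C4-C1 rises to a triple bond. In the furan, drawn with localised bonds, C7-C9 and C2-C5 rise to double bonds and C9-C2 drops to a single bond. The one changed group is bonded to C7, an atom whose bonds change, and it remains on C7 on the right-hand side, at the ring carbon next to the oxygen. In the (methoxycarbonyl)methyl member, a methylene carbon links C7 to the methyl ester group. In the 3-fluorophenyl member, a ring carbon of the benzene ring is bonded directly to C7, with the fluorine meta to that carbon.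

Lower means further towards the negative; at 1.0 kcal/mol or less apart, two reaction energies are too close to call; structures are not part of the comparison: reactants and products are those optimised at B3LYP-D3(BJ)/def2-SVP for both levels; what is compared throughout is the electronic reaction energy in the gas phase; one definition serves both members: right-hand side less left-hand side, taken between the separate, relaxed molecules of the two sides.

At B3LYP/def2-SVP, 7.8 kcal/mol is computed as the reaction energy of the (methoxycarbonyl)methyl member, 4.8 kcal/mol as that of the 3-fluorophenyl member, so that the 3-fluorophenyl member lies 3.0 kcal/mol lower.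

At B3LYP-D3(BJ)/def2-SVP the reaction energy of the (methoxycarbonyl)methyl member is 14.3 kcal/mol and that of the 3-fluorophenyl member 12.1 kcal/mol, so that the 3-fluorophenyl member lies 2.2 kcal/mol lower.

The difference, the 3-fluorophenyl member's reaction energy less the (methoxycarbonyl)methyl member's, is itself a reaction energy: that of a formal exchange, the 3-fluorophenyl member's reaction run forwards and the (methoxycarbonyl)methyl member's run backwards.

Putting B3LYP-D3(BJ)/def2-SVP in place of B3LYP/def2-SVP shifts the (methoxycarbonyl)methyl member's reaction energy by +6.5 kcal/mol and the 3-fluorophenyl member's by +7.3 kcal/mol; the difference was -3.0 kcal/mol and becomes -2.2 kcal/mol: a change of 0.8 kcal/mol.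

In this class, where 202 pairs of 157 reactions are counted, a reaction energy shifts by 7.0 kcal/mol in the median, a difference by 0.3 kcal/mol (sizes only); eight in ten differences change by 0.9 kcal/mol at most; of 103 pairs with a lower member at B3LYP/def2-SVP, that member is still the lower at B3LYP-D3(BJ)/def2-SVP in 98, the other one in none, and the call is too close in 5; that count includes this pair.

For one more pair from the class, take the difference at B3LYP-D3(BJ)/def2-SVP to be its value at B3LYP/def2-SVP: within 0.9 kcal/mol of that value eight times out of ten; in 98 of the 103 ranked pairs the lower member stays the same; for a single reaction energy the median shift is 7.0 kcal/mol, two times the difference's 0.3 kcal/mol or more; whether either level is right in itself, these counts do not say.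

For this pair the rule is off by 0.8 kcal/mol, a miss within the 0.9 kcal/mol that covers eight pairs in ten; the ranking is the same both times: the 3-fluorophenyl member lies lower at B3LYP/def2-SVP and at B3LYP-D3(BJ)/def2-SVP.

How often such an estimate holds was counted on some computed cases of the class; for further cases it may hold less often.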